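I start with what the forecaster could see: the structures, the bonds that change, the level, the medium and the question. It saw no number from the calculation.

The step as drawn: `[c:3]1([O-:2])c(cc(c(C)n1)CC)CN1C(c2c(C1=O)cccc2)=O.C=C[CH2:9][Br:4]>>CCc1c(n[c:3]([O:2][CH2:9]C=C)c(c1)CN1C(c2c(cccc2)C1=O)=O)C.[Br-:4]`

The step is a displacement of halide from an alkyl halide by an aryloxide.

I read the structures. In the substrate O2 carries the negative charge and is bonded to the ring carbon C3. In the allyl bromide C9 is the methylene carbon, and it bears Br4. O2-C9 forms. C9-Br4 breaks. In the product O2 is bonded to C9 and bromide stands apart.

Now the forecaster's reasoning, one step at a time. The forecaster pictured O2 attacking C9 from the rear and expelling bromide. It reasoned that the charge of the anion would be shared with the ring nitrogen and the ring carbons. It concluded that O2 would be a weaker donor than an alkoxide. The forecaster expected the vinyl group next to C9 to lower the barrier. The forecaster judged bromide to be a good leaving group. It reasoned that the bound partners would give up some of their stabilization to reach the saddle point. It expected a barrier above that of a strong localized anion. The forecaster expected C9-Br4 to be stretched at the transition state. It expected O2-C9 to stay well above its final length there.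

Now the calculation. The neural network potential OrbMol v2 provided both geometries and energies. Barriers start from the two partners' complex, as gas-phase electronic energy, save where noted.

I go to the height. The step has a barrier of 11.3 kcal/mol, and the blind forecast of 12.0 kcal/mol for the barrier proved 0.7 kcal/mol too high. The path began from a single initial conformer.

Next I ask how far the bonds have changed. GFN2-xTB supplied charges and Wiberg bond orders. The saddle point shows an O2-C9 bond order of 0.28 at the saddle and a C9-Br4 bond order of 0.49. I also note a C3-O2 bond order of 1.36.

Now the lengths. For the forming bond I set two pictures side by side: an O2-C9 distance of 1.45 Å at the product end of the path and an O2-C9 distance of 2.10 Å in the transition structure. The guess of 2.03 Å for O2-C9 proved 0.07 Å too short.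

I do the same for the breaking bond, with a C9-Br4 distance of 1.99 Å at the reactant end of the path and a C9-Br4 distance of 2.45 Å at the saddle. The guess of 2.32 Å for C9-Br4 turned out 0.13 Å too short. The potential was built to copy ωB97M-V in def2-TZVPD.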